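`C/[N:4]=[C:9](\C)[O:5][c:6]1ccc(-c2ccco2)cc1`

Two methyl groups sit at the reacting centre of this molecule: one on N4 and one on C9. C9 also bears O5, and O5 carries C6, a carbon of a benzene ring. The reaction as drawn is `C/[N:4]=[C:9](\C)[O:5][c:6]1ccc(-c2ccco2)cc1>>C[N:4]([C:9](C)=[O:5])[c:6]1ccc(-c2ccco2)cc1`. As drawn, from left to right, this step is a Chapman rearrangement.

The reactant is an aryl imidate. N4 is doubly bonded to C9, O5 is singly bonded to C9, and C9 thus has three neighbours: N4, O5 and its methyl group. N4 has two neighbours, C9 and its methyl group, and carries no hydrogen. The benzene ring has six ring atoms and two substituents. One is O5 on C6. The other stands para to C6 and is a furan ring, which has five ring atoms and is joined through the carbon next to its oxygen. C6 bears no hydrogen, and each of its two ring neighbours bears one. The furan ring and the methyl groups hold no reacting atom, and no hydrogen changes its place. Four bonds change, all among C6, O5, C9 and N4. C6-N4 forms and C6-O5 breaks, so the benzene ring passes from O5 to N4, attached through C6 on both sides of the reaction. O5-C9 rises to a double bond, and C9-N4 drops to a single bond. In the product, an amide, N4 bears three carbon substituents, C6, C9 and its methyl group, and O5 is a carbonyl oxygen with C9 as its sole neighbour.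

Counted from the reactant at its lowest located minimum: electronic energies, gas phase, geometries from B3LYP-D3(BJ)/def2-SVP throughout. Between B3LYP/def2-SVP and B3LYP-D3(BJ)/def2-SVP this step's barrier moves by -0.2 kcal/mol: from 40.3 kcal/mol to 40.1 kcal/mol. That move has a median of -0.3 kcal/mol in its class (102 steps computed alike) and runs from -1.2 kcal/mol to +0.2 kcal/mol in eight of ten: this step lies inside that span. The class's median move, -0.3 kcal/mol, is small: what counts on a next step of this class computed alike is the allowance: the barrier at B3LYP/def2-SVP with the median added came within 0.9 kcal/mol of the barrier at B3LYP-D3(BJ)/def2-SVP in eight of ten or more of these steps. Tried on this step: 40.0 kcal/mol expected, 40.1 kcal/mol found at B3LYP-D3(BJ)/def2-SVP: off by 0.1 kcal/mol, inside the allowance.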